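Notes on this step, structures first: `C=C[N:1]=[N+:2]=[N-:9].C/[CH:3]=[CH:5]/C>>C=C[N:1]1[N:2]=[N:9][C@@H:5](C)[C@@H:3]1C`. N1 carries the vinyl group, N2 is the central azide nitrogen, and N9 is the terminal one. C3 and C5 are the two alkene carbons, and each bears one methyl group. The two methyl groups stand trans on the alkene as drawn. Two bonds form, N1-C3 and N9-C5, and these close a ring of five atoms. In the drawn product, N1-N2 and C3-C5 each drop to a single bond.

As drawn, from left to right, this step is a 1,3-dipolar cycloaddition of an azide to an alkene.

The forecaster reasoned that vinyl conjugation would make the dipole somewhat less reactive than a plain alkyl azide. It thought a methyl group on each reacting carbon would add resistance at both forming bonds. The forecaster judged that neither partner would polarise the pair strongly. It expected a barrier somewhat above that of an unsubstituted alkene. For the overall energy, the forecaster argued that two new carbon-nitrogen sigma bonds in place of two pi bonds should make the addition downhill. The forecaster expected the ring and its adjacent methyl groups to give part of that back. It also expected the vinyl group to lose part of its conjugation.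

Now the numbers. Before any of them, unless the sentence names something else, read every energy as electronic energy at ωB97M-V/def2-TZVP on geometries from B3LYP-D3(BJ)/def2-SVP in the gas phase and every barrier as measured from the separated molecules.

Start with the bare electronic energy: the calculation arrives at a barrier that comes to 20.9 kcal/mol in electronic energy above the separated molecules at ωB97M-V/def2-TZVP//B3LYP-D3(BJ)/def2-SVP in the gas phase. The blind forecast of 22.0 kcal/mol for the barrier in electronic energy above the separated molecules at ωB97M-V/def2-TZVP//B3LYP-D3(BJ)/def2-SVP in the gas phase turned out 1.1 kcal/mol too high, which counts as a hit.

Now up the ladder of energy kinds. Zero-point energy comes next, with a barrier that comes to 22.0 kcal/mol in electronic energy with zero-point energy above the separated molecules at ωB97M-V/def2-TZVP//B3LYP-D3(BJ)/def2-SVP in the gas phase. Enthalpy then brings a barrier that comes to 21.4 kcal/mol in enthalpy above the separated molecules at ωB97M-V/def2-TZVP//B3LYP-D3(BJ)/def2-SVP in the gas phase. Harmonic free energy gives a barrier that comes to 33.4 kcal/mol in free energy (harmonic, 1 atm) above the separated molecules at ωB97M-V/def2-TZVP//B3LYP-D3(BJ)/def2-SVP in the gas phase.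

The treatment of low modes after Grimme gives each vibration an entropy between that of a harmonic oscillator and that of a free rotor, closer to the rotor the softer the vibration, while zero-point energy and enthalpy stay harmonic. That treatment gives a barrier that comes to 34.1 kcal/mol in free energy (low modes after Grimme, 1 atm) above the separated molecules at ωB97M-V/def2-TZVP//B3LYP-D3(BJ)/def2-SVP in the gas phase. The standard state is the remaining switch, and the molar state gives a barrier that comes to 31.5 kcal/mol in free energy (harmonic, 1 M) above the separated molecules at ωB97M-V/def2-TZVP//B3LYP-D3(BJ)/def2-SVP in the gas phase. With the low-mode treatment on that state, the entry is a barrier that comes to 32.2 kcal/mol in free energy (low modes after Grimme, 1 M) above the separated molecules at ωB97M-V/def2-TZVP//B3LYP-D3(BJ)/def2-SVP in the gas phase.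

Now the other zero: the minimum where the two molecules already sit together as a complex. That zero gives a barrier that comes to 24.4 kcal/mol in electronic energy above the complex of the two partners at ωB97M-V/def2-TZVP//B3LYP-D3(BJ)/def2-SVP in the gas phase. Harmonic free energy from the same zero has a barrier that comes to 27.7 kcal/mol in free energy (harmonic, 1 M) above the complex of the two partners at ωB97M-V/def2-TZVP//B3LYP-D3(BJ)/def2-SVP in the gas phase. The low-mode version has a barrier that comes to 26.5 kcal/mol in free energy (low modes after Grimme, 1 M) above the complex of the two partners at ωB97M-V/def2-TZVP//B3LYP-D3(BJ)/def2-SVP in the gas phase.

How far apart do the two zeros lie? Counted from the complex of the two partners the barrier in electronic energy at B3LYP-D3(BJ)/def2-SVP in the gas phase is 4.6 kcal/mol higher than counted from the separated molecules. One caution: in a basis of this size each partner borrows the other's basis functions once the two are close, which lowers the complex and the transition state by a few kcal/mol against the separated molecules (basis-set superposition).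

Where the step leads is the remaining question. The path has a reaction energy that comes to -23.9 kcal/mol in electronic energy between the minima at the two ends of the path at B3LYP-D3(BJ)/def2-SVP in the gas phase. Its two ends also carry a reaction energy that comes to -28.0 kcal/mol in electronic energy between the minima at the two ends of the path at ωB97M-V/def2-TZVP//B3LYP-D3(BJ)/def2-SVP in the gas phase. The separated species give a reaction energy that comes to -34.2 kcal/mol in electronic energy between the separate, relaxed molecules of the two sides at ωB97M-V/def2-TZVP//B3LYP-D3(BJ)/def2-SVP in the gas phase. The blind forecast of -27.0 kcal/mol for the reaction energy in electronic energy between the separate, relaxed molecules of the two sides at ωB97M-V/def2-TZVP//B3LYP-D3(BJ)/def2-SVP in the gas phase turned out 7.2 kcal/mol too high.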